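Right. I start at the reactant end of the path, with every bond as drawn. The reaction is `c1ccc(-[c:4]2nc[cH:7][n:2][n:3]2)cc1.Cl[C:8]#[CH:9]>>Cl[c:8]1[cH:7]cn[c:4](-c2ccccc2)[cH:9]1.[N:2]#[N:3]`. As drawn, from left to right, this step is a Diels-Alder reaction of a triazine or pyridazine with an alkyne in which dinitrogen leaves in the same kinetic step. From the saddle point the path followed at this level leads down to the aromatic ring and dinitrogen and passes the bicyclic adduct's geometry without stopping at a minimum.

I read the left side now. One partner is a six-membered ring of three nitrogens and three carbons, with a phenyl group on C4. C4 is bonded to N3. N3 is bonded to N2. N2 is bonded to C7, and C7 carries a hydrogen. The remaining two ring atoms, a nitrogen and a carbon, link C7 back to C4. So C4 and C7 are three ring bonds apart, whichever way round the ring I count. The other partner is an alkyne of two carbons: C8 carries the chlorine and C9 carries the hydrogen.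

Now the right side. The new ring holds five carbons and one nitrogen. The phenyl group stays on C4 and the chlorine stays on C8. C9 sits between C4 and C8, and C8 is bonded to C7. That settles my list. Two bonds form, C4-C9 and C7-C8. Two bonds break, C4-N3 and N2-C7. N2 and N3 leave as dinitrogen. I commit to that reading and move on.

I need my terms now. Here the level is B3LYP-D3(BJ)/def2-SVP in the gas phase, energies are told in electronic energy and a barrier is measured from the complex of the two partners, save where something else is named. The charges are IAO charges and the bond orders are of Wiberg's kind, in the IAO basis.

Where on the stretch of changing bonds does the transition state lie? The transition state comes at 16% of the stretch of the path in which the bonds change. How high does it stand? In the calculation that is a 26.9 kcal/mol barrier in electronic energy above the complex of the two partners at B3LYP-D3(BJ)/def2-SVP in the gas phase. Beside it stands a 28.4 kcal/mol barrier in electronic energy above the complex of the two partners at ωB97M-V/def2-TZVP//B3LYP-D3(BJ)/def2-SVP in the gas phase. How far have the forming and breaking bonds come at that saddle point? The four forming and breaking bonds have made 20% of their change in bond order at the transition state, on average: by that measure (under 40% early, over 60% late) it is early; where it lies on the way, in per cent of the stretch, is another measure. Which of the two new bonds has come further there? At the transition state, C7-C8 and C4-C9 are about equally far along. And which of the two breaking bonds? At the transition state, N2-C7 and C4-N3 are about equally far along.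

I walk on along the path and keep my eyes on C4 and C9, and on C7 and C8. 24% into the stretch of the path in which the bonds change, the electronic energy at B3LYP-D3(BJ)/def2-SVP in the gas phase stands at 22.4 kcal/mol above the complex of the two partners; C4-C9 is 2.09 Å long (bond order 0.51), C7-C8 is 1.94 Å long (0.60), C4-N3 is 1.42 Å long (1.09), N2-C7 is 1.42 Å long (1.12).

Do the new bonds and the breaking bonds change together, or one after the other? Along the path C4-N3 lags behind C4-C9, and along the path N2-C7 lags behind C7-C8. Where along the stretch is each of the four bonds half changed? C7-C8 is half changed at 27% of the stretch of the path in which the bonds change, and C4-C9 is half changed at 31% of that stretch. C4-N3 is half changed at 67% of that stretch, and N2-C7 is half changed at 67% of that stretch. The path runs in two stages through a single transition state, with no minimum between them.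

I turn to N2 and N3 now, and to C4-N3 and N2-C7. 98% into the stretch of the path in which the bonds change, the electronic energy at B3LYP-D3(BJ)/def2-SVP in the gas phase stands at 63.4 kcal/mol below the complex of the two partners; C4-C9 is 1.42 Å long (bond order 1.30), C7-C8 is 1.41 Å long (1.33), C4-N3 is 2.24 Å long (0.11), N2-C7 is 2.28 Å long (0.11). At 98% of that stretch the path is not yet at its end: the energy there lies 38.4 kcal/mol above the minimum at the product end of the path. The calculation finds a -101.8 kcal/mol reaction energy in electronic energy between the minima at the two ends of the path at B3LYP-D3(BJ)/def2-SVP in the gas phase.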